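`CC(C)/[CH:4]=[S+:6]/[O-:3].c1coc([CH:1]=[CH2:5])c1>>CC(C)[C@@H:4]1[S:6][O:3][C@H:1](c2ccco2)[CH2:5]1`

`CC(C)/[CH:4]=[S+:6]/[O-:3].Brc1ccc([CH:1]=[CH2:5])cc1>>CC(C)[C@H:4]1[S:6][O:3][C@@H:1](c2ccc(Br)cc2)[CH2:5]1`

The pair shown is made of two reactions of a single class: from left to right as drawn, a 1,3-dipolar cycloaddition of a sulfine (a thiocarbonyl oxide) to an alkene each time.

One thing separates the two: the 2-furyl member carries a 2-furyl group on C1, and the 4-bromophenyl member carries a 4-bromophenyl group on that same atom. On the left of each arrow stand two molecules. One is the sulfine, identical in both members: C4 bears an isopropyl group and is double-bonded to S6, and S6 is bonded to O3, with a formal plus charge on S6 and a formal minus charge on O3. The other is an alkene, with its methylene end C5 double-bonded to C1. On the right of each arrow stands one uncharged molecule, a ring of five atoms, running C1, C5, C4, S6, O3 and back to C1. For both members, the right-hand side has two new bonds, C4-C5 and O3-C1. The two double bonds of the left-hand side are gone: C4-S6 drops to a single bond, and C5-C1 drops to a single bond. The formal charges on S6 and O3 are gone as well. The changed group sits directly on C1, an atom whose bonds change. On the left, C1 is the alkene carbon that carries it; on the right, C1 is the ring carbon bonded to O3 and C5.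

Lower means further towards the negative; at 1.0 kcal/mol or less apart, two reaction energies are too close to call; the same structures, those optimised at B3LYP-D3(BJ)/def2-SVP, are used at both levels; gas phase and electronic energy are common to the four reaction energies; right-hand side less left-hand side, taken between the separate, relaxed molecules of the two sides: that is either member's reaction energy.

The reaction energies at B3LYP-D3(BJ)/def2-SVP are -39.5 kcal/mol (the 2-furyl member) and -43.5 kcal/mol (the 4-bromophenyl member): a difference of 4.0 kcal/mol, and the 4-bromophenyl member lies lower.

The 2-furyl member's reaction energy at B3LYP-D3(BJ)/def2-TZVP amounts to -22.0 kcal/mol, the 4-bromophenyl member's to -25.2 kcal/mol, so that the 4-bromophenyl member lies 3.2 kcal/mol lower.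

The difference, the 4-bromophenyl member's reaction energy less the 2-furyl member's, is what a formal exchange would cost or give: the 4-bromophenyl member's reaction forwards together with the 2-furyl member's backwards.

Putting B3LYP-D3(BJ)/def2-TZVP in place of B3LYP-D3(BJ)/def2-SVP shifts the 2-furyl member's reaction energy by +17.5 kcal/mol and the 4-bromophenyl member's by +18.3 kcal/mol; the difference between the two changes by 0.8 kcal/mol, from -4.0 kcal/mol to -3.2 kcal/mol.

From 376 reactions of this class 480 pairs were formed and counted: signs aside, the median is 18.3 kcal/mol for a reaction energy's shift and 0.6 kcal/mol for a difference's change, and 1.5 kcal/mol bounds the change in eight pairs out of ten; for the 374 pairs that can be ranked at B3LYP-D3(BJ)/def2-SVP, the ranking at B3LYP-D3(BJ)/def2-TZVP is the same in 329, reversed in 2 and too close to call in 43; that count includes this pair.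

Looking ahead to the next pair of this class, the difference at B3LYP-D3(BJ)/def2-TZVP can be put equal to the one at B3LYP-D3(BJ)/def2-SVP, a rule that is off by 1.5 kcal/mol or less eight times out of ten; of the 374 ranked pairs the ranking survives in 329; single reaction energies are shifted at least twice as much, 18.3 kcal/mol against 0.6 kcal/mol in the median; the counts compare one setting with the other and give no verdict on either level.

In this pair the difference changes by 0.8 kcal/mol, within the rule's 1.5 kcal/mol; the ranking is the same both times: the 4-bromophenyl member lies lower at B3LYP-D3(BJ)/def2-SVP and at B3LYP-D3(BJ)/def2-TZVP.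

How often such an estimate holds was counted on some computed cases of the class; for further cases it may hold less often.

B3LYP-D3(BJ)/def2-TZVP puts the reaction energies too high: on the same geometries ωB97M-V/def2-TZVP gives -32.8 kcal/mol for the 2-furyl member and -35.8 kcal/mol for the 4-bromophenyl member.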